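Which bonds change when the azide and the cyano compound below react, and what barrier does the step carry?

The groups at the reacting atoms can be read off the reaction as drawn, `Fc1c(F)c(F)c([N:8]=[N+:2]=[N-:4])c(F)c1F.Fc1cc(F)cc([C:6]#[N:1])c1>>Fc1cc(F)cc(-[c:6]2[n:8](-c3c(F)c(F)c(F)c(F)c3F)[n:2][n:4][n:1]2)c1`. N8, the azide nitrogen that bears a substituent, is bonded to a pentafluorophenyl ring. N2 is the central nitrogen of the azide chain, with a formal positive charge, and N4 is its terminal nitrogen, with a formal negative charge and no substituent. C6, the carbon of the cyano group, is bonded to a phenyl ring with fluorine at both positions meta to C6, and N1, the cyano nitrogen, carries no substituent.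

As drawn, from left to right, this step is a 1,3-dipolar cycloaddition of an organic azide to a cyano group.

Two bonds form, each joining an end of the azide chain to an end of the cyano group: N8-C6 and N4-N1. The product, `Fc1cc(F)cc(-[c:6]2[n:1][n:4][n:2][n:8]2-c2c(F)c(F)c(F)c(F)c2F)c1`, has a new five-membered ring of one carbon and four nitrogens, running C6, N8, N2, N4, N1. C6-N1, drawn triple in the cyano group, is now a ring bond, N2-N4 is a ring bond as well, and the formal charges on N2 and N4 are gone. C6 now bears N8, N1 and its phenyl ring, N8 bears C6, N2 and the pentafluorophenyl ring, and N4 and N1 are ring atoms with no substituent.

The two barriers are taken from the separated molecules; one level serves throughout, B3LYP-D3(BJ)/def2-SVP in the gas phase, for geometries and harmonic frequencies too; in this class two molecules meet at the saddle point. The zero-point energy is the vibrational energy left at absolute zero; the saddle point's share less the starting point's is added to the electronic barrier. In electronic energy the barrier is 19.5 kcal/mol, with zero-point energy 20.2 kcal/mol: this step's correction comes to +0.7 kcal/mol. Over 31 counted steps of the class: a median correction of +0.9 kcal/mol, +0.7 kcal/mol to +1.1 kcal/mol for four in five; this step's correction lies at the lower end of that range. Expect a further step's barrier with zero-point energy to be its electronic barrier plus 0.9 kcal/mol, with a margin of 0.2 kcal/mol, as in at least four of five counted steps of the class. Applied here the rule yields 20.4 kcal/mol, the calculation 20.2 kcal/mol; that leaves 0.2 kcal/mol, which is inside the margin.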